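The forecaster thought the alkyne in this reaction essentially unactivated: `C(/[C@H](CC)C)=C(\C=C\C1=CC2C(=CN1C[C:7]#[CH:8])C([C@@](C)(OC(=O)C)C(=O)C=2Cl)=O)C.c1(ccc(C[N:4]=[N+:1]=[N-:9])cc1)F>>C12=C(C([C@](C)(OC(C)=O)C(C1=CN(C[c:7]1[n:9][n:1][n:4]([cH:8]1)Cc1ccc(F)cc1)C(=C2)/C=C/C(C)=C/[C@@H](C)CC)=O)=O)Cl`

The drawing shows a cycloaddition of an azide to a terminal alkyne that gives the 1,4-triazole. The forecaster had the structures, the bonds that change, the method and what was asked, and no number. In the substrate, C7 carries the methylene group on the ring nitrogen and C8 is the terminal carbon. The azide chain runs from N4, which bears the fluorobenzyl group, through N1 to N9. In the product, C8 is bonded to N4 and C7 is bonded to N9.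

The forecaster reasoned that the methylene group beside the triple bond would insulate it from the ring, and that the ring nitrogen and the carbonyl groups should act only mildly on C7 and C8. The forecaster argued that the remote fluorine should hardly matter. It expected a barrier close to that of a simple alkyl azide with a simple terminal alkyne. The forecaster assumed that the main cost would be bending the azide and the alkyne away from linearity, with little polar stabilisation to offset it. The forecaster thought that the large substrate could hold the azide through contacts with its conjugated ring. It expected part of that contact to be lost when the azide had to line up over the triple bond, which should add a little to the barrier.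

Both forming bonds were expected to be long at the saddle point, with a slight difference between them. The forecaster argued that N9 would be the less hindered end of the azide and would carry the largest acceptor coefficient. It expected N9 to approach C7 more closely for those reasons. The forecaster concluded that C8-N4 should be the longer of the two forming bonds, and that C7-N9 should be the shorter.

A neural network potential named OrbMol v2 provided energies and structures. The potential mimics ωB97M-V/def2-TZVPD. A small network taught on similar steps at the potential's target DFT level corrected both geometries and energies. Gas-phase electronic energy is meant, measured from the partners' complex.

The height of the step comes first, and the calculation arrives at a 24.2 kcal/mol barrier. The blind forecast of 23.0 kcal/mol for the barrier came out 1.2 kcal/mol too low. One arrangement and conformer of the partners was followed, and a lower one is not ruled out.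

On the product side, the computation yields an energy of reaction of -70.6 kcal/mol from one end of the path to the other. The two new bonds of the triazole ring appear there as C8-N4 at 1.35 Å at the product end of the path and C7-N9 at 1.35 Å in the path's last minimum.

The saddle point is the remaining picture. GFN2-xTB provided both the charges and the Wiberg bond orders. The two forming bonds carry a bond order of 0.28 for C8-N4 in the transition state and a bond order of 0.26 for C7-N9. The former triple bond of the alkyne shows a bond order of 2.58 for C8-C7. Within the azide chain, the computed structure shows a bond order of 1.46 for N4-N1 and a bond order of 2.11 for N1-N9.

The distances belong to the same picture, and the structure has a C8-N4 length of 2.08 Å at the saddle. The guess of 2.22 Å for C8-N4 was 0.14 Å too long. The partner bond appears with C7-N9 at 2.19 Å in the transition structure. The forecast of 2.12 Å for C7-N9 ended up 0.07 Å too short. The guess that C8-N4 would be the longer of the two forming bonds did not hold.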